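`[CH:5]#[N+:2][NH-:6].C[C:4](C)=[CH2:3]>>C[C:4]1(C)[CH:5]=[N:2][NH:6][CH2:3]1`

`[CH:5]#[N+:2][NH-:6].C[Si](C)(C)[C:4](C)=[CH2:3]>>C[Si](C)(C)[C@@:4]1(C)[CH:5]=[N:2][NH:6][CH2:3]1`

The pair shown is made of two reactions of a single class: each time, from left to right as drawn, a 1,3-dipolar cycloaddition of a nitrile imine to an alkene.

One group on C4 is the single change between the two structures: the methyl member bears two methyl groups there, the trimethylsilyl member one methyl group and one trimethylsilyl group, joined to C4 through its silicon atom. On the left-hand side of each reaction stand two separate molecules. One is the nitrile imine, an open chain of C5, N2 and N6, with a triple bond between C5 and N2, a positive formal charge on N2 and a negative formal charge on N6. The other is the alkene, with a double bond between the methylene end C3 and C4. On the right-hand side of each reaction stands one neutral molecule, a five-membered ring of C4, C5, N2, N6 and C3. Two bonds are new there: C5-C4 closes one side of the ring and N6-C3 the other. C5-N2 is a double bond on the right-hand side, and C4-C3 drops to a single bond. The two formal charges are gone. The changed group sits directly on C4, an atom whose bonds change: on the left-hand side C4 is an alkene carbon, on the right-hand side a ring carbon bonded to C5 and C3. In the trimethylsilyl member this ring carbon carries four different groups, and the drawing gives it a defined configuration.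

Reaction energies are ranked with their signs, the more negative being the lower, and not ranked at 1.0 kcal/mol or less apart; either member's reaction energy is a difference between the separate, relaxed molecules of the two sides: right-hand side less left-hand side; structures are not part of the comparison: reactants and products are the gas-phase ones in both media; neither the kind of energy nor the level changes: each number is an electronic reaction energy at B3LYP-D3(BJ)/def2-SVP. In the gas phase the methyl member shows a reaction energy of -60.1 kcal/mol, the trimethylsilyl member one of -62.1 kcal/mol: the trimethylsilyl member is lower in reaction energy by 2.0 kcal/mol. The methyl member's reaction energy in a conductor-like polarizable continuum model of acetonitrile amounts to -58.9 kcal/mol, the trimethylsilyl member's to -61.1 kcal/mol; the difference comes to 2.2 kcal/mol, and the lower value belongs to the trimethylsilyl member. Run the trimethylsilyl member's reaction forwards and the methyl member's backwards, on paper: the energy of that exchange is the trimethylsilyl member's reaction energy less the methyl member's. The methyl member's reaction energy shifts by +1.2 kcal/mol between the gas phase and the conductor-like model of acetonitrile; the trimethylsilyl member's shifts by +1.0 kcal/mol; with its sign, the difference is -2.0 kcal/mol before and -2.2 kcal/mol after the change, 0.2 kcal/mol apart. Within the class (178 counted pairs from 213 reactions), the median shift of a reaction energy is 1.2 kcal/mol in size, the median change of a difference 0.7 kcal/mol; eight in ten differences change by 1.2 kcal/mol or less; of 123 pairs with a lower member in the gas phase, that member is still the lower in the conductor-like model of acetonitrile in 109, the other one in none, and the call is too close in 14; this pair is one of the pairs counted for the class. If a pair is a new one of this class, the difference in the conductor-like model of acetonitrile can be put equal to the one in the gas phase, a rule that is off by 1.2 kcal/mol or less eight times out of ten; in 109 of the 123 ranked pairs the lower member stays the same; a difference changes by 0.7 kcal/mol in the median, a reaction energy on its own shifts by 1.2 kcal/mol: more, though not twice as much; agreement between the two settings is counted; the accuracy of the continuum model is a separate matter. This pair's own difference changes by 0.2 kcal/mol between the two settings, within the rule's 1.2 kcal/mol; and the trimethylsilyl member keeps the lower reaction energy from the gas phase to the conductor-like model of acetonitrile.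

How often such an estimate holds was counted on some computed cases of the class; for further cases it may hold less often.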